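The step is drawn as `C([CH:9]=[CH2:3])Sc1c2[nH]nc([C@H]3[C@H](O)[C@@H]([C@@H](CO)O3)O)c2ncn1.C1C([C:4]#[N+:6][O-:1])CCCC1>>n1c(SC[C@@H:9]2[O:1][N:6]=[C:4](C3CCCCC3)[CH2:3]2)c2[nH]nc(c2nc1)[C@@H]1O[C@@H]([C@H]([C@H]1O)O)CO`. In the substrate, C3 is a terminal methylene end of the alkene. C9 carries a methylene group bonded to sulfur, and that sulfur sits on a fused ring system bearing the sugar ring. In the cyclohexyl nitrile oxide, C4 carries the cyclohexyl ring and is triple-bonded to N6. N6 bears a formal positive charge, and O1 on N6 bears the formal negative charge.

Read left to right, the step is a cycloaddition of a nitrile oxide to a terminal alkene.

Two bonds form, C3-C4 and C9-O1, while C3-C9 drops to a single bond and C4-N6 drops to a double bond. The product carries a new five-membered ring.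

The forecaster was shown the structures, the bonds that change, the method and what was asked, and no number. The forecaster reasoned that the alkene was unactivated because a methylene group stood between it and the sulfur. The forecaster argued that the cost would come from bending the dipole and distorting the alkene. The forecaster expected contact between the cyclohexyl ring and the large substrate to lower that cost somewhat. It thought the nitrile oxide oxygen might also gain some stabilization from the nearby ring nitrogen-hydrogen or sugar hydroxyl groups. The forecaster expected C3-C4 to be the tighter forming bond at the transition state because it joined the terminal alkene carbon to the dipole carbon. It expected C9-O1 to be looser, partly because C9 carried a substituent. The structures and energies were produced by the neural network potential OrbMol v2. The potential approximates ωB97M-V/def2-TZVPD. A small network taught on similar steps at the potential's target DFT level corrected geometries and energies alike.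

The saddle point shows C3-C4 measuring 2.16 Å and C9-O1 at 2.27 Å at the saddle. The guess of 2.24 Å for C3-C4 lay 0.08 Å too long. Turning to the carbon-oxygen bond, the guess of 2.42 Å for C9-O1 lay 0.15 Å too long.

These distances say nothing by themselves about electron redistribution, and bond orders address that question. Charges and Wiberg bond orders were taken from GFN2-xTB. The forming bonds show a bond order of 0.28 for C3-C4 at the transition state and a bond order of 0.19 for C9-O1. The saddle point also has a bond order of 1.67 for C3-C9, a bond order of 2.11 for C4-N6 and a bond order of 1.35 for N6-O1. In the product, the new bonds appear with C3-C4 measuring 1.51 Å at the path's end and a C9-O1 distance of 1.44 Å at the product end.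

How high is the step? Gas-phase electronic energy is meant, measured from the separate molecules. The calculation gives an activation barrier of 11.9 kcal/mol. The blind guess of 11.0 kcal/mol for the barrier turned out 0.9 kcal/mol too low. The overall step comes with a reaction energy of -50.3 kcal/mol between the separate, relaxed molecules of the two sides. The path was followed from one starting conformer.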